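Look first at what sits on the reacting atoms. In `C[Si](C)(C)[N:3]=[N+:4]=[N-:1]` the nitrogen N3 carries a trimethylsilyl group, N4 is the central nitrogen, and N1 is the free end. In `C[C:7](C)=[CH2:5]` the carbon C7 bears two methyl groups, while C5 is a plain methylene end. The product `C[Si](C)(C)[N:3]1[N:4]=[N:1][C:7](C)(C)[CH2:5]1` is a ring of five atoms. Which bonds must be made? N3-C5 forms and N1-C7 forms, so the silylated nitrogen goes to the methylene carbon and the free nitrogen end to the carbon with the two methyl groups.

How high would you guess the climb from the drawing alone? The forecaster reasoned that the alkene carries no activating group beyond its two methyl groups. It reasoned that those methyl groups at C7 should add somewhat to the barrier. The forecaster judged that the silyl group should change things roughly as an ordinary alkyl group would. For the reaction energy, the forecaster argued that trading pi bonds for two new sigma bonds should release energy, but that the partly saturated ring should keep that release moderate.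

Now you need a convention: energies are given in electronic energy at ωB97M-V/def2-TZVP//B3LYP-D3(BJ)/def2-SVP in the gas phase, unless something else is named, and a barrier is counted from the separated molecules. For this saddle point the calculation finds a barrier in electronic energy above the separated molecules at ωB97M-V/def2-TZVP//B3LYP-D3(BJ)/def2-SVP in the gas phase that comes to 24.8 kcal/mol. On the height of the climb, the blind forecast of 22.0 kcal/mol for the barrier in electronic energy above the separated molecules at ωB97M-V/def2-TZVP//B3LYP-D3(BJ)/def2-SVP in the gas phase came out 2.8 kcal/mol too low. The ring closure itself comes with a -24.2 kcal/mol reaction energy in electronic energy between the separate, relaxed molecules of the two sides at ωB97M-V/def2-TZVP//B3LYP-D3(BJ)/def2-SVP in the gas phase. The blind forecast of -26.0 kcal/mol for the reaction energy in electronic energy between the separate, relaxed molecules of the two sides at ωB97M-V/def2-TZVP//B3LYP-D3(BJ)/def2-SVP in the gas phase came out 1.8 kcal/mol too low, which counts as a hit.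

Is that the only number you may call the barrier? Walk through the kinds of energy. Zero-point energy is the vibrational energy that a molecule keeps even in its lowest vibrational state. Here going from electronic energy to electronic energy with zero-point energy at B3LYP-D3(BJ)/def2-SVP in the gas phase moves the barrier, counted from the separated molecules, by 0.9 kcal/mol, which counts as about the same. One kind further, going from electronic energy to enthalpy at B3LYP-D3(BJ)/def2-SVP in the gas phase moves the barrier, counted from the separated molecules, by 0.4 kcal/mol, which counts as about the same. Free energy is another matter: going from electronic energy to free energy (harmonic, 1 atm) at B3LYP-D3(BJ)/def2-SVP in the gas phase raises the barrier, counted from the separated molecules, by 13.0 kcal/mol. With the soft vibrations treated separately you get a barrier in free energy (low modes after Grimme, 1 atm) above the separated molecules at ωB97M-V/def2-TZVP//B3LYP-D3(BJ)/def2-SVP in the gas phase that comes to 38.6 kcal/mol. Change the standard state as well and the same saddle point shows a barrier in free energy (low modes after Grimme, 1 M) above the separated molecules at ωB97M-V/def2-TZVP//B3LYP-D3(BJ)/def2-SVP in the gas phase that comes to 36.7 kcal/mol.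

And from where do you count? The two partners can form a complex on the way to the saddle point, and from that zero the calculation has a barrier in electronic energy above the complex of the two partners at ωB97M-V/def2-TZVP//B3LYP-D3(BJ)/def2-SVP in the gas phase that comes to 29.3 kcal/mol.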